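Let us take this one slowly, and you follow with the drawing in front of you. Stand at the reactant end of the path, where every bond is still as drawn: `C[C-:3]=[N+:9]=[C:2]=NC=O`. What do you see? A chain. A methyl group sits on C3, and C3 carries the formal negative charge. C3 is joined to N9, which carries the formal positive charge, and N9 is joined to C2. On its other side C2 is double-bonded to a nitrogen that bears the formyl group. C3 and C2 are both neighbours of N9, and there is no bond between them.

Now look at the product, `C[c:3]1/[c:2](=N\C=O)[n:9]1`. The methyl group, the formyl group and the nitrogen between C2 and the formyl carbon are all where they were. What is new? C2-C3 forms, and with N9 already joined to both carbons a ring of three atoms closes. The formal charges are gone from the drawing. The written reaction is `C[C-:3]=[N+:9]=[C:2]=NC=O>>C[c:3]1/[c:2](=N\C=O)[n:9]1`.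

So you have a handful of questions. How high is the climb? Where on the path does the transition state lie? How long is C2-C3, and how strong, at a point near the start of the stretch and at a point near its end? Does the change come in one go or in parts?

Two conventions, and then we walk. On the bonds, bond orders are Wiberg bond orders in the IAO basis and charges are IAO charges. On the energies, unless something else is named, an energy here is an electronic energy at B3LYP-D3(BJ)/def2-SVP in the gas phase, and a barrier is counted from the minimum at the reactant end of the path.

Start with the top of the path. The calculation finds a barrier in electronic energy above the minimum at the reactant end of the path at B3LYP-D3(BJ)/def2-SVP in the gas phase that comes to 17.2 kcal/mol. On the same geometries, the second method yields a barrier in electronic energy above the minimum at the reactant end of the path at ωB97M-V/def2-TZVP//B3LYP-D3(BJ)/def2-SVP in the gas phase that comes to 10.2 kcal/mol. And where is that top? In the computed path, the transition state lies at -2% of the stretch of the path in which the bonds change. What does that make it? Judged by how far the bond changes have come, the transition state is early.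

Walk on past the top and keep your eye on the two carbons. What is the gap between them, and what has the energy done? You find that at 23% of the stretch of the path in which the bonds change the electronic energy at B3LYP-D3(BJ)/def2-SVP in the gas phase is 14.1 kcal/mol above the minimum at the reactant end of the path, with C2-C3 at 1.82 Å (bond order 0.52).

You asked whether the change comes in parts. Along the path the bonds change in one stage. And where does the new bond pass its midpoint? The bond orders along the path say that C2-C3 is half changed at 31% of the stretch of the path in which the bonds change.

Now go to the product end. The ring is what you look at there: the distance between C2 and C3 again, its bond order, and the energy counted from where we started. Close to the end of the stretch, at 97% of the stretch of the path in which the bonds change the electronic energy at B3LYP-D3(BJ)/def2-SVP in the gas phase is 10.2 kcal/mol below the minimum at the reactant end of the path, with C2-C3 at 1.46 Å (bond order 1.02).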